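I start at the reactant end, with two separate molecules on the page. Nothing joins them yet. The step as drawn: `C/[N+:7]([O-:2])=[CH:9]/c1ccc(Cl)cc1.FC(F)C[C:1]#[CH:5]>>C[N:7]1[O:2][C:1](CC(F)F)=[CH:5][C@@H:9]1c1ccc(Cl)cc1`.

The step drawn here, read from left to right, is a 1,3-dipolar cycloaddition of a nitrone to an alkyne.

I take the nitrone. N7 carries a methyl group and a formal plus charge. O2 is bonded to N7 and bears a formal minus charge. N7 is double-bonded to C9. C9 holds one hydrogen and a chlorophenyl ring, with the chlorine para to the point of attachment.

Now the alkyne. C5 is its terminal carbon and holds one hydrogen. C1 is the inner carbon. It carries a methylene group, which leads on to a carbon with two fluorines. C5-C1 is the triple bond.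

I go to the right-hand side and count. Two bonds form: C9-C5 and O2-C1. C9-N7 drops to a single bond. C5-C1 is drawn double on that side. The formal charges on N7 and O2 are gone. I commit to that count.

The product as drawn holds a five-membered ring. I walk round it: N7, O2, C1, C5, C9, and back to N7. The methyl group stays on N7, the chlorophenyl ring on C9, the fluorinated chain on C1. C9 is a drawn stereocentre on that side.

So much for the drawing. The rest I take from the calculation, and I fix my terms. The setting, unless another is named: electronic energy, B3LYP-D3(BJ)/def2-SVP, the gas phase, with a barrier measured from the complex of the two partners. Bond orders are Wiberg bond orders in the IAO basis.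

Where does the transition state lie? The transition state lies at 39% of the stretch of the path in which the bonds change.

What do C9-C5 and O2-C1 look like at that point? The point at 39% of the stretch of the path in which the bonds change has an electronic energy at B3LYP-D3(BJ)/def2-SVP in the gas phase of 17.8 kcal/mol above the complex of the two partners, with 2.15 Å for C9-C5 (bond order 0.36), 2.12 Å for O2-C1 (0.31).

How high is the barrier? The calculation gives a barrier of 17.8 kcal/mol at B3LYP-D3(BJ)/def2-SVP in the gas phase, in electronic energy, above the complex of the two partners. Beside it stands a barrier of 19.9 kcal/mol at ωB97M-V/def2-TZVP//B3LYP-D3(BJ)/def2-SVP in the gas phase, in electronic energy, above the complex of the two partners.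

How far have the two forming bonds come at the transition state? Early or late is judged here by the bond orders: on average the two forming bonds have come 33% of their way at the transition state (early under 40%, late over 60%), which makes it early; the place on the way, in per cent of the stretch, is a second measure.

The path runs in one stage.

I turn to C9-C5 and O2-C1 once more. The point at 99% of the stretch of the path in which the bonds change has an electronic energy at B3LYP-D3(BJ)/def2-SVP in the gas phase of 28.5 kcal/mol below the complex of the two partners, with 1.56 Å for C9-C5 (bond order 0.96), 1.44 Å for O2-C1 (0.97).

From the point at 99% of that stretch the energy has 8.1 kcal/mol yet to fall to the minimum at the product end of the path. The step carries a -36.6 kcal/mol reaction energy at B3LYP-D3(BJ)/def2-SVP in the gas phase, in electronic energy, between the minima at the two ends of the path.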